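Seeing `N(O)([C@@H](C)CC(C)C)C([C@](OCC(F)(F)F)([NH2+:1]CCC)[O-:2])=O.[c:4]1(cccc[nH:9]1)=[O:7]>>O=C(N([C@@H](C)CC(C)C)O)[C@@]([OH:2])([NH:1]CCC)OCC(F)(F)F.c1cc[n:9][c:4](c1)[OH:7]`, the forecaster thought of one single cyclic event with the pyridone working at both ends.

The step is a proton relay via 2-pyridone which converts a zwitterionic tetrahedral adduct into the neutral one.

What can be read off the drawing? In the substrate N1 carries a positive charge and the hydrogen H1. O2 carries a negative charge and sits on the same carbon as N1. That carbon also bears the trifluoroethoxy group and a carbonyl group. The pyridone holds H9 on N9 and O7 on C4. Two bonds break, N1-H1 and N9-H9, and two form, O2-H9 and H1-O7. In the products neither N1 nor O2 carries a charge.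

Where should H9 sit at the saddle point? The forecaster reasoned that the charged adduct would lie high in energy. It argued that O2 would be the strongest base present. It thought the pyridone hydrogen would be quite acidic. O7 was thought to be a weak acceptor until the ring had lost H9. The forecaster expected H9 to be largely transferred at the transition state. It expected H9 to sit closer to O2 than to N9. The forecaster guessed a length for N9-H9 and one for O2-H9.

How high should the barrier be? The forecaster reasoned that the step would release much energy. It thought the step would need mainly proton motion within a ring of contacts set up beforehand. The only costs should be a brief ion-pair character and some tautomer penalty. From this the forecaster guessed a value for the barrier.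

Now the height itself. The neural network potential OrbMol v2 gave both geometries and energies. Gas-phase electronic energy is meant, measured from the starting minimum, unless noted; in that minimum the molecules lie together as a single complex. In the calculation this step has a 5.1 kcal/mol barrier. The blind forecast of 3.0 kcal/mol for the barrier lies 2.1 kcal/mol under the calculated value. Beside it stands a reaction energy that comes to -1.9 kcal/mol between the path's two minima, where the products lie together as one complex. At this level, and between these minima, the step releases less energy than the forecaster expected. The path was followed from one initial conformer.

How far have the four bonds to hydrogen changed at the transition state? Bond orders are of Wiberg's kind, taken from GFN2-xTB. The two bonds of H9 show a bond order of 0.51 for O2-H9 at the saddle and a bond order of 0.36 for N9-H9. The two bonds of H1 show a bond order of 0.21 for H1-O7 and a bond order of 0.68 for N1-H1. The pyridone's carbon-oxygen bond shows a bond order of 1.38 for O7-C4.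

What do the lengths say of H1? Around N1 the optimised structures have N1-H1 of length 1.04 Å at the reactant end and N1-H1 measuring 1.11 Å at the saddle point. Around O7 they have H1-O7 measuring 1.46 Å in the transition state and H1-O7 measuring 1.00 Å at the product end of the path.

That leaves H9. On the side of O2 stand O2-H9 measuring 0.99 Å at the path's end and O2-H9 measuring 1.15 Å at the saddle point. The forecast of 1.15 Å for O2-H9 is exactly the calculated value. Toward N9 the calculation yields an N9-H9 separation of 1.05 Å at the path's reactant end and N9-H9 measuring 1.35 Å at the saddle point. The guess of 1.35 Å for N9-H9 is exactly the calculated value. The potential approximates ωB97M-V in def2-TZVPD. A fit to DFT on similar steps lowered the energy of the saddle point by three tenths of a kcal/mol.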